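In `CC(=O)[CH:1]=[N+:7]=[N-:4].C/[CH:8]=[N:9]/C>>CC(=O)[C@@H:1]1[N:7]=[N:4][N:9](C)[C@H:8]1C` the bonds to be made are C1-C8 and N4-N9. As drawn, from left to right, this step is a 1,3-dipolar cycloaddition of a diazo compound to an imine. No bond between the labelled atoms is lost outright. C1-N7 drops to a single bond, and C8-N9 drops to a single bond.

The diazo compound `CC(=O)[CH:1]=[N+:7]=[N-:4]` offers a chain of three atoms: C1, N7 and N4. C1 carries one hydrogen and an acetyl group, and it is doubly bonded to N7. N7 bears a positive formal charge and is doubly bonded to N4, the end nitrogen, which bears a negative formal charge. The acetyl group is attached through its carbonyl carbon, and that carbon and its oxygen stand outside the reacting atoms.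

The imine `C/[CH:8]=[N:9]/C` brings the other two reacting atoms, joined by a double bond. C8 carries one hydrogen and a methyl group, and N9 carries a methyl group. The two ends of the diazo chain each meet one end of the imine: C1 meets C8, and N4 meets N9. Both molecules enter whole, and the product holds every atom of the two.

The product `CC(=O)[C@@H:1]1[N:7]=[N:4][N:9](C)[C@H:8]1C` has a new ring of five atoms, C1, N7, N4, N9 and C8, and it carries no formal charges. A double bond joins N7 and N4 in it. C1 now bears the acetyl group, one hydrogen, N7 and C8. C8 bears its methyl group, one hydrogen, N9 and C1, and N9 bears its methyl group, N4 and C8. The hydrogens on C1 and C8 stay where they were, and C1 and C8 are drawn as stereocentres.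

Electronic energies in the gas phase, barriers from the separated molecules; both levels on geometries from B3LYP-D3(BJ)/def2-SVP. This step's barrier is 26.5 kcal/mol at M06-2X/def2-TZVP and 24.3 kcal/mol at ωB97M-V/def2-TZVP: it moves by -2.2 kcal/mol. Over 46 steps of the class, computed alike, that change has a median of -1.7 kcal/mol; its middle eight tenths run from -2.4 kcal/mol to -0.9 kcal/mol: this step lies inside that span. A next step of this class computed alike: its barrier at M06-2X/def2-TZVP plus the class's median, give or take 0.8 kcal/mol, is what to expect at ωB97M-V/def2-TZVP: it held in eight of ten or more of these steps. This step's own sum, 24.8 kcal/mol, misses its barrier at ωB97M-V/def2-TZVP by 0.5 kcal/mol: within the allowance; with nothing added the two barriers lie 2.2 kcal/mol apart; this step is itself among the 46 steps counted.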